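The bonds to make and break are read from `Fc1ccc([C:1]#[N+:2][CH2-:5])cc1.c1ccc([C:8]#[CH:6])nc1>>Fc1ccc([C:1]2=[N:2][CH2:5][C:8](c3ccccn3)=[CH:6]2)cc1`: C1-C6 and C5-C8 form, and no atom leaves its partner. The step drawn here, read from left to right, is a 1,3-dipolar cycloaddition of a nitrile ylide to an alkyne.

Two molecules stand on the left. The nitrile ylide is a chain of three heavy atoms, C1, N2 and C5. C1 carries a phenyl ring with a fluorine para to it and is triple-bonded to N2, which bears a formal positive charge. N2 is singly bonded to C5, a methylene end with a formal negative charge. The partner is an ethynylpyridine, a terminal alkyne. Its C8 is attached to the pyridine ring at the carbon next to the ring nitrogen, and its C6 bears one hydrogen. C6-C8 is the triple bond of this alkyne.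

One molecule stands on the right, with no formal charges and a five-membered ring made of C1, N2, C5, C8 and C6. The new bond C1-C6 links the ylide carbon bearing the fluorinated ring to the alkyne carbon bearing hydrogen. The new bond C5-C8 links the methylene carbon to the alkyne carbon bearing the pyridine ring. Inside the ring, a double bond joins C1 and N2, and C6-C8 is drawn as a double bond.

The comparison is of electronic energies in the gas phase; reaction energies are differences between the separate, relaxed molecules of the two sides; only the level of the energy changes: the geometries are those of B3LYP-D3(BJ)/def2-SVP. The reaction energy of this step is -95.7 kcal/mol at M06-2X/def2-TZVP, -100.1 kcal/mol at ωB97M-V/def2-TZVP: a shift of -4.4 kcal/mol. Over 296 counted steps of this class, the median shift is -4.8 kcal/mol and eight of ten fall between -5.7 kcal/mol and -4.2 kcal/mol; this step, one of those counted, lies inside that span. For a further step in this class, the estimate of the reaction energy at ωB97M-V/def2-TZVP is the value at M06-2X/def2-TZVP less 4.8 kcal/mol, with a margin of 0.9 kcal/mol (how far the span above reaches from its median); that margin is on the change of level alone. This step by the rule: -95.7 kcal/mol less 4.8 kcal/mol comes to -100.5 kcal/mol, against -100.1 kcal/mol at ωB97M-V/def2-TZVP, a gap of 0.4 kcal/mol, inside the margin.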